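`[CH:5]#[N+:3][O-:9].c1coc([CH:7]=[S:8])n1>>c1coc([C@@H:7]2[O:9][N:3]=[CH:5][S:8]2)n1`

`Cl[C:5]#[N+:3][O-:9].c1coc([CH:7]=[S:8])n1>>Cl[C:5]1=[N:3][O:9][C@@H:7](c2ncco2)[S:8]1`

Taken from left to right as drawn, the one reaction is a 1,3-dipolar cycloaddition of a nitrile oxide to a thiocarbonyl group and so is the other.

The hydrogen member and the chloro member share one partner on the left-hand side: an oxazole ring whose carbon between nitrogen and oxygen carries the thiocarbonyl group, with S8 double-bonded to C7 and one hydrogen on C7. The other partner in each member is a nitrile oxide, the chain C5, N3, O9, drawn with a triple bond between C5 and N3, a formal positive charge on N3 and a formal negative charge on O9. The right-hand side of each member is one molecule with a new ring of five atoms, made up of C7, O9, N3, C5 and S8. Two bonds are new there, C5-S8 and O9-C7. No bond is gone outright: S8-C7 drops to a single bond, C5-N3 is a double bond on the right-hand side, and N3 and O9 carry no formal charges there. The one group that differs stands on C5: a hydrogen atom in the hydrogen member, a chlorine atom in the chloro member. On the left-hand side, C5 is the end atom of the chain; on the right-hand side, it is the ring atom between N3 and S8. On both sides, the group sits directly on an atom whose bonds change.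

Right-hand side less left-hand side, taken between the separate, relaxed molecules of the two sides: that is either member's reaction energy; the four reaction energies are electronic energies, computed at B3LYP-D3(BJ)/def2-SVP; lower means more negative or less positive, and a lower member is named only where the two differ by more than 1.0 kcal/mol; the four numbers rest on the structures optimised in the gas phase. The hydrogen member's reaction energy in the gas phase amounts to -35.4 kcal/mol, the chloro member's to -43.1 kcal/mol; the two differ by 7.7 kcal/mol, with the chloro member the lower. In a conductor-like polarizable continuum model of acetonitrile, -33.7 kcal/mol is computed as the reaction energy of the hydrogen member, -41.2 kcal/mol as that of the chloro member, so that the chloro member lies 7.5 kcal/mol lower. The difference, the chloro member's reaction energy less the hydrogen member's, is itself a reaction energy: that of a formal exchange, the chloro member's reaction run forwards and the hydrogen member's run backwards. The step from the gas phase to the conductor-like model of acetonitrile changes the reaction energy of the hydrogen member by +1.7 kcal/mol and that of the chloro member by +1.9 kcal/mol; the difference reads -7.7 kcal/mol in the gas phase and -7.5 kcal/mol in the conductor-like model of acetonitrile and so changes by 0.2 kcal/mol. In this class, where 83 pairs of 59 reactions are counted, by size, reaction energies shift by 2.1 kcal/mol in the median and differences change by 0.2 kcal/mol; eight in ten differences change by no more than 0.9 kcal/mol; 55 pairs can be ranked in the gas phase, and in the conductor-like model of acetonitrile the ranking is unchanged in 53, reversed in none and lost, as too close, in 2; that count includes this pair. In the case of one more pair from this class, estimate the difference in the conductor-like model of acetonitrile by the one in the gas phase; eight times out of ten the two lie within 0.9 kcal/mol; in 53 of the 55 ranked pairs the lower member stays the same; single reaction energies are shifted at least twice as much, 2.1 kcal/mol against 0.2 kcal/mol in the median; the 0.9 kcal/mol reflects how the differences scatter, not how accurate the continuum model is. The rule, applied to this pair, misses by 0.2 kcal/mol, within the 0.9 kcal/mol allowed; the chloro member stays the lower member, in the gas phase and in the conductor-like model of acetonitrile.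

How often such an estimate holds was counted on some computed cases of the class; for further cases it may hold less often.

B3LYP-D3(BJ)/def2-SVP puts the gas-phase reaction energies too high: on the same geometries ωB97M-V/def2-TZVP gives -44.5 kcal/mol for the hydrogen member and -53.3 kcal/mol for the chloro member.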